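`C[C:6]#[N+:5][N-:9][C:2](c1ccccc1F)=[C:3](C)[CH3:10]`

Groups next to the reacting atoms. C6, the nitrile carbon, carries a methyl group and is triple-bonded to N5. N9 links N5 to C2. C2 carries an ortho-fluorophenyl group and is double-bonded to C3. C3 carries two methyl groups, and one of them is C10, with H10 among its three hydrogens.

The whole reaction with labels on the reacting atoms is `C[C:6]#[N+:5][N-:9][C:2](c1ccccc1F)=[C:3](C)[CH3:10]>>C/[CH:6]=[N:5]/[N:9]=[C:2](/c1ccccc1F)[C:3](C)=[CH2:10]`.

As drawn, from left to right, this step is a [1,6] shift of hydrogen from a methyl group, cis to the dipole on the far carbon of the vinyl group, to the nitrile carbon of an N-vinyl nitrile imine, giving an azine.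

This shift is one of two rival steps of this nitrile imine, and this calculation does not show it to beat the other, ring closure to a 4H-pyrazole.

In the reactant, `C[C:6]#[N+:5][N-:9][C:2](=[C:3](C)[CH3:10])c1ccccc1F`, N5 carries the formal plus charge and N9 the formal minus charge, on a chain that runs C6, N5, N9, C2, C3, C10. The H10-C10 bond breaks and the H10-C6 bond forms, with H10 passing from C10 to C6. C10 starts with three hydrogens and ends with two, and C6 starts with none and ends with one. C3-C2 drops to a single bond. C10-C3 rises to a double bond, and C2-N9 rises to a double bond. N5-C6 is drawn as a triple bond in the reactant and as a double bond in the product. The product, `[CH2:10]=[C:3](C)/[C:2](=[N:9]\[N:5]=[CH:6]\C)c1ccccc1F`, is drawn with every atom neutral. There C6 carries the former H10 and a methyl group and is double-bonded to N5, C10 is a methylene end on C3, and C3 carries one methyl group.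

Every structure stays as optimised in the gas phase; a solvent model changes the energy alone; all barriers rest on electronic energies from B3LYP-D3(BJ)/def2-SVP; as its zero a barrier has the reactant at its lowest located minimum. From the gas phase to a conductor-like polarizable continuum model of toluene this step's barrier goes from 22.8 kcal/mol to 22.5 kcal/mol; that makes a shift of -0.3 kcal/mol. In the class as counted, 99 steps, the median of the shifts is -0.3 kcal/mol, and -0.5 kcal/mol to -0.1 kcal/mol is the span of eight in ten; this step is one of the counted; it lies within that span. Turning to a further step of this class, the barrier in the gas phase less 0.3 kcal/mol serves as the estimate of the one in the conductor-like model of toluene; the margin that goes with the estimate is 0.2 kcal/mol (so far does the span reach from its median); the margin takes up the spread of the shift: how near a continuum model comes to a real solvent is another matter; with 0.2 kcal/mol of margin on 0.3 kcal/mol, eight cases of ten share the sign of the shift, while its size runs from -0.5 kcal/mol to -0.1 kcal/mol: which way is settled, how far is not. For the step at hand, 22.8 kcal/mol less 0.3 kcal/mol gives 22.5 kcal/mol, the very value computed in the conductor-like model of toluene, to the tenth; the barrier in the gas phase, left as it is, lies 0.3 kcal/mol from the value computed in the conductor-like model of toluene.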